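`C[CH:9](C)[NH:8][C:3](C)(C)[NH:7]O`

Start with the ring of four reacting atoms at the saddle point, C3, N7, C9 and N8, in this step: `C[CH:9](C)[NH:8][C:3](C)(C)[NH:7]O>>C[C:3](C)=[NH:8].C[CH:9](C)[NH:7]O`. What changes in this step is this: a carbon-nitrogen bond forms, two carbon-nitrogen bonds break and a carbon-nitrogen single bond becomes a double bond; the class of this step holds steps that start from one molecule, taken from a public data set and computed anew, that share one pattern of such changes with it. In the steps of one class the same bonds change and the same ones share an atom; the members have at most 10 non-hydrogen atoms.

You have one molecule on the left and two on the right. What is the starting molecule? It is `C[CH:9](C)[NH:8][C:3](C)(C)[NH:7]O`, an open-chain molecule with C3 at its centre. C3 carries two methyl groups and two nitrogens, N7 and N8. N7 bears one hydrogen and a hydroxyl group. N8 bears one hydrogen and an isopropyl group, and C9 is the central carbon of that group, with two methyl groups and one hydrogen of its own. The two nitrogens are linked through C3 alone, and C9 is bonded to N8 only. Which bonds change, then? C9-N8 breaks and C9-N7 forms, so C9 exchanges one nitrogen for the other. C3-N7 breaks as well, and C3-N8 rises to a double bond. Does either side carry a formal charge? Neither does. What comes out? Two molecules: `CC(C)=N`, the imine of acetone, with its new carbon-nitrogen double bond, and `C[CH:9](C)[NH:7]O`, where N7 now bears the isopropyl group through its new bond to C9.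

The two barriers told here count from the minimum at the reactant end of the path; in this class one molecule passes through the saddle point; all at B3LYP-D3(BJ)/def2-SVP, geometries and harmonic frequencies too, as an ideal gas at 298.15 K and 1 atm. A free energy of activation holds more than the electronic barrier: the changes in zero-point energy and thermal enthalpy, and the entropy change times minus the temperature. In electronic energy the barrier is 80.2 kcal/mol, in free energy 76.3 kcal/mol: this step's correction comes to -3.9 kcal/mol. -0.7 kcal/mol is the entropy term by itself: translation and nearly all rotation of the single molecule carry through to the saddle point unchanged. Four in five of 156 counted steps of the class show a correction from -3.6 kcal/mol to -0.6 kcal/mol, median -1.9 kcal/mol; this step's correction lies under that range. Taking 1.9 kcal/mol off the electronic barrier of each of these steps gave the one in free energy to within 1.7 kcal/mol in at least four cases in five: the margin to keep. Applied here the rule yields 78.3 kcal/mol, the calculation 76.3 kcal/mol; that leaves 2.0 kcal/mol, which is outside the margin.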